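The bonds to make and break, with the reaction drawn as `C1COC(C[C:9](=[O:4])[CH2:1][SiH3:6])O1>>C1COC(C[C:9]([O:4][SiH3:6])=[CH2:1])O1`: Si6-O4 forms, Si6-C1 breaks. The step drawn here, read from left to right, is a 1,3-shift of a silyl group from carbon to oxygen.

Going through the left-hand structure atom by atom: it is a ketone, neutral, with C9 as the carbonyl carbon and O4 as the carbonyl oxygen. C9 has two carbon neighbours. One is C1, a methylene carbon that carries the silyl group, so C1 bears two hydrogens and Si6. The silicon has C1 and three hydrogens around it and nothing else. The other neighbour of C9 is an unlabelled methylene carbon, which joins C9 to the acetal carbon of a dioxolane ring. Ring for my notes: five-membered, three carbons and two oxygens, with the acetal carbon between the two oxygens and one hydrogen on it. The two remaining ring carbons are methylene groups. O4 in this structure is bonded to C9 alone.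

On the right-hand side, the same atoms are connected differently. The product is a silyl enol ether, also neutral, and an isomer of the ketone. O4 now bridges C9 and Si6. The silicon has O4 and its three hydrogens. C1 has become a terminal methylene group: two hydrogens, and C9 as its one neighbour. C1-C9 rises to a double bond. C9-O4 drops to a single bond. C9 still carries the unlabelled methylene carbon, and it bears no hydrogen at either end of the step.

So the drawn change is confined to four atoms: Si6, C1, C9 and O4. The silyl group moves from the carbon end of that unit to the oxygen end, and the double bond moves the opposite way, from C9 and O4 to C1 and C9. The dioxolane ring and the methylene link to it are drawn alike on both sides, and neither contains a bond that forms or breaks.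

Counted from the minimum at the reactant end of the path, the energies are electronic, at B3LYP-D3(BJ)/def2-SVP in the gas phase; how far a bond has come is measured by the share made of its change in Wiberg bond order from end to end of the path. This step's barrier is 31.9 kcal/mol and its reaction energy -4.8 kcal/mol. At the saddle point Si6-O4 measures 1.94 Å (bond order 0.44) and Si6-C1 measures 2.25 Å (bond order 0.41). On the mean the two forming and breaking bonds have come 55% of their way at the saddle point; the 171 steps of its class computed alike show a median of 54%, eight of ten between 52% and 55%: this step lies at the upper edge of that span, within a point of its end. Of these steps the half with a reaction energy of -7.8 kcal/mol or under has its saddle points at a median of 53%, the other half at 55%: in this class the bonds have come less far at the saddle points of the more downhill steps; this step is of the less downhill half. The 167 classes computed alike, cut in three by their median reaction energies: in the most downhill third (-107.9 kcal/mol to -35.0 kcal/mol) the classes' saddle points lie at a median of 26%, in the middle third at 39%, in the third at the uphill end (-7.8 kcal/mol to +38.4 kcal/mol) at 51%; this step's class, at -7.8 kcal/mol, is of the last third; for related steps textbooks know this direction, the more downhill the earlier the saddle point, as the Hammond postulate. Within 2 points of the median of this step's class: there lie eight of ten or more of its steps, and so much a next step of the class has to allow for; less far the more downhill that next step is.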